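What has to change, bond by bond, in `CO[C:6](OC)=[C:7]=O.C[C:4]#[CH:2]>>CO[C:6]1(OC)[C:7](=O)[C:4](C)=[CH:2]1`?

Two bonds have to be made: C6-C2 forms and C7-C4 forms, and nothing has to break outright. The step drawn here, read from left to right, is a [2+2] cycloaddition of a ketene with an alkyne to a cyclobutenone. Take the ketene partner. It is a short chain in which C6 is double-bonded to C7, and C7 is double-bonded to an oxygen. C6 carries two methoxy groups, and C7 carries nothing beyond C6 and that oxygen. The alkyne partner is propyne, where C4 carries a methyl group and is triple-bonded to C2, and C2 carries one hydrogen. Now read the pairing of the ends. C6, the carbon with the two methoxy groups, binds the hydrogen-bearing end of the alkyne, and C7 binds the methyl-bearing end. C6-C7 drops to a single bond. C4-C2 drops to a double bond. The product is a four-membered ring, with C7 as its carbonyl carbon and C6 as a ring carbon that has four single bonds: two to methoxy oxygens and two to its ring neighbours.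

The geometries are those optimised in the gas phase, and a solvent model enters by single-point energies on them; all barriers rest on electronic energies from B3LYP-D3(BJ)/def2-SVP; barriers are heights above the separated molecules. In the gas phase this step's barrier is 9.5 kcal/mol; in a conductor-like polarizable continuum model of acetonitrile it is 9.0 kcal/mol; that makes a shift of -0.5 kcal/mol. Looking at all 80 counted steps of this class, the barrier shifts by a median of -1.7 kcal/mol, in eight of ten steps by -3.2 kcal/mol to -0.4 kcal/mol; this step is one of the counted; it lies within that span. Should a further step of the class come up, its barrier in the gas phase less 1.7 kcal/mol stands for the one in the conductor-like model of acetonitrile, in most cases within 1.5 kcal/mol (so far does the span reach from its median); the margin speaks of the shift alone and leaves open whether the continuum model is right; the margin of this class is larger than half of its median shift (1.5 kcal/mol against 1.7 kcal/mol): in eight of ten counted steps the barrier shifts the same way, by -3.2 kcal/mol at one end and -0.4 kcal/mol at the other. On the present step 9.5 kcal/mol less 1.7 kcal/mol comes out at 7.8 kcal/mol; in the conductor-like model of acetonitrile the calculation finds 9.0 kcal/mol, a distance of 1.2 kcal/mol, inside the margin; with nothing taken off the gap would be 0.5 kcal/mol: on this step the rule does worse than leaving the barrier as it is.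

How often such an estimate holds was counted on some computed cases of the class; for further cases it may hold less often.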